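How far along its path does the saddle point of this step lie, how does that position go with the reaction energy inside its class and from class to class, and does this step go with its class?

At the reactant end of the path, before any bond has started to change, the molecule is the imidate `C/N=C(\C)Oc1ccc(OC(C)=O)cc1`, and the step as drawn, with its reacting atoms labelled, is `CC(=O)Oc1cc[c:3]([O:5]/[C:7](C)=[N:1]/C)cc1>>CC(=O)Oc1cc[c:3]([N:1](C)[C:7](C)=[O:5])cc1`.

The step drawn here, read from left to right, is a Chapman rearrangement.

In the reactant the labelled atoms form a chain that runs from C3 through O5 and C7 to N1. C3 is a carbon of a benzene ring, and O5 is the oxygen that joins this ring to C7. C7 carries a methyl group, a single bond to O5 and a double bond to N1. N1 carries a methyl group of its own and has no bond to the ring. Two atoms, O5 and C7, stand between C3 and N1 along the chain.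

The ring bears one other substituent, an acetate ester group joined through its oxygen, on the ring carbon para to C3. The two ring carbons next to C3 carry hydrogen and no other group. The acetate ester group holds no labelled atom and stands unchanged on both sides of the arrow.

Four bonds among the four labelled atoms change in this step. C3-N1 forms and C3-O5 breaks, so the ring passes from O5 to N1. O5-C7 rises to a double bond, and C7-N1 drops to a single bond.

The product end of the path is the amide `CC(=O)Oc1cc[c:3]([N:1](C)[C:7](C)=[O:5])cc1`. Its N1 bears three carbons: C3 of the ring, the methyl group it had in the reactant, and C7. Its C7 bears the methyl group it had in the reactant, a double bond to O5 and a single bond to N1. O5 is now bonded to C7 alone. Reactant and product are isomers, and one molecule goes in and one comes out.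

Counted from the minimum at the reactant end of the path, the energies are electronic, at B3LYP-D3(BJ)/def2-SVP in the gas phase; how far a bond has come is measured by the share made of its change in Wiberg bond order from end to end of the path.

40.9 kcal/mol is the barrier, -19.3 kcal/mol the reaction energy.

The saddle point has C3-N1 at 1.82 Å (bond order 0.51) and C3-O5 at 1.70 Å (bond order 0.57).

On the mean the two forming and breaking bonds have come 46% of their way at the saddle point; the 111 steps of its class computed alike show a median of 46%, eight of ten between 45% and 47%: this step lies at that median.

Of these steps the half with a reaction energy of -18.7 kcal/mol or under has its saddle points at a median of 46%, the other half at 46%: within a point of each other: in this class the two halves do not part; this step is of the more downhill half.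

Beside two other classes computed alike, from the most downhill on, each with its median reaction energy and the median of how far the bonds have come at its saddle points: 176 steps of the kind an epoxidation of an alkene by a peracid (the Prilezhaev reaction): -53.6 kcal/mol, 27%; this step's own class, 111 steps: -18.7 kcal/mol, 46%; 70 steps of the kind a 1,5-electrocyclisation of a vinyldiazo compound to a 3H-pyrazole: -2.4 kcal/mol, 41%.

Within one point of the median of this step's class: there lie eight of ten or more of its steps, and so much a next step of the class has to allow for. At the more reliable ωB97M-V/def2-TZVP the median reaction energy for the 1,5-electrocyclisation of a vinyldiazo compound to a 3H-pyrazole would be about -9 kcal/mol in place of -2.4 kcal/mol.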